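Which groups sit at the reacting atoms of `c1ccc(-[c:5]2[n:10][n:8][cH:3][n:7][n:4]2)nc1.C[C:2]#[CH:9]>>C[C:2]1=[CH:9][C@H:3]2[N:8]=[N:10][C@:5]1(c1ccccn1)[N:4]=[N:7]2`? A pyridine ring stands on C5 and a hydrogen on C3, and each of these carbons has two ring nitrogens beside it. On the other reactant, the methyl group stands on C2 and a hydrogen on C9. The bonds that form are C5-C2 and C3-C9, so C2 and C9 bridge the ring and C2-C9 drops to a double bond. As drawn, from left to right, this step is a Diels-Alder reaction of an azine with an alkyne.

How hard should this step be, going by the structures alone? The forecaster reasoned that the four nitrogens depleted the ring carbons and that the pyridine ring should pull further, which should lower the barrier. It thought the alkyne a weak donor and expected its linear geometry to resist the bending required. The forecaster judged the height of the barrier from these points. For the energy of the whole step, the forecaster reasoned that two strong sigma bonds would be gained and that the stabilisation of the ring and one pi bond of the alkyne would be paid for. It concluded that the balance should lie on the side of the product.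

How high is the climb, then? Throughout, energies are given in electronic energy at ωB97M-V/def2-TZVP//B3LYP-D3(BJ)/def2-SVP in the gas phase and a barrier is counted from the separated molecules, unless something else is named. The calculation arrives at a barrier that comes to 16.3 kcal/mol in electronic energy above the separated molecules at ωB97M-V/def2-TZVP//B3LYP-D3(BJ)/def2-SVP in the gas phase. The blind forecast of 22.0 kcal/mol for the barrier in electronic energy above the separated molecules at ωB97M-V/def2-TZVP//B3LYP-D3(BJ)/def2-SVP in the gas phase proved 5.7 kcal/mol too high.

What becomes of that climb in other kinds of energy? Adding the vibrational ground state brings a barrier that comes to 17.6 kcal/mol in electronic energy with zero-point energy above the separated molecules at ωB97M-V/def2-TZVP//B3LYP-D3(BJ)/def2-SVP in the gas phase. Enthalpy comes next, with a barrier that comes to 16.7 kcal/mol in enthalpy above the separated molecules at ωB97M-V/def2-TZVP//B3LYP-D3(BJ)/def2-SVP in the gas phase. The free energy of activation is the difference in Gibbs free energy between the saddle point and the starting state, the quantity that governs the rate of a step. For this step the calculation has a barrier that comes to 30.1 kcal/mol in free energy (harmonic, 1 atm) above the separated molecules at ωB97M-V/def2-TZVP//B3LYP-D3(BJ)/def2-SVP in the gas phase. The treatment of the low modes brings a barrier that comes to 30.1 kcal/mol in free energy (low modes after Grimme, 1 atm) above the separated molecules at ωB97M-V/def2-TZVP//B3LYP-D3(BJ)/def2-SVP in the gas phase. The other standard state brings a barrier that comes to 28.2 kcal/mol in free energy (harmonic, 1 M) above the separated molecules at ωB97M-V/def2-TZVP//B3LYP-D3(BJ)/def2-SVP in the gas phase, and with both changes in place there stands a barrier that comes to 28.2 kcal/mol in free energy (low modes after Grimme, 1 M) above the separated molecules at ωB97M-V/def2-TZVP//B3LYP-D3(BJ)/def2-SVP in the gas phase.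

From where is the climb counted? The two reactants can also meet in a complex, a minimum at the reactant end of the path and a zero of its own. From that zero the saddle point shows a barrier that comes to 22.9 kcal/mol in electronic energy above the complex of the two partners at ωB97M-V/def2-TZVP//B3LYP-D3(BJ)/def2-SVP in the gas phase. The same zero in free energy yields a barrier that comes to 26.1 kcal/mol in free energy (harmonic, 1 atm) above the complex of the two partners at ωB97M-V/def2-TZVP//B3LYP-D3(BJ)/def2-SVP in the gas phase.

Where does the step lead? The path shows a reaction energy that comes to -33.4 kcal/mol in electronic energy between the minima at the two ends of the path at ωB97M-V/def2-TZVP//B3LYP-D3(BJ)/def2-SVP in the gas phase. Beside it stands a reaction energy that comes to -30.7 kcal/mol in electronic energy between the minima at the two ends of the path at B3LYP-D3(BJ)/def2-SVP in the gas phase. The step also has a reaction energy that comes to -40.0 kcal/mol in electronic energy between the separate, relaxed molecules of the two sides at ωB97M-V/def2-TZVP//B3LYP-D3(BJ)/def2-SVP in the gas phase. The blind forecast of -17.0 kcal/mol for the reaction energy in electronic energy between the separate, relaxed molecules of the two sides at ωB97M-V/def2-TZVP//B3LYP-D3(BJ)/def2-SVP in the gas phase proved 23.0 kcal/mol too high.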